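Take the step as drawn, `c1csc2c1C[N:7](CCC[C@@H]1c3ccccc3C(O1)=O)CC2.[CH3:5][Cl:6]>>O=C1O[C@H](CCC[N@+:7]2([CH3:5])CCc3sccc3C2)c2ccccc21.[Cl-:6]`. In the substrate, N7 carries three carbon groups: a three-carbon chain running to the lactone ring, and two methylene carbons of the ring fused to the thiophene. That fused ring has six atoms. In the chloromethane, C5 carries three hydrogens and Cl6.

Which bonds change? N7-C5 forms and C5-Cl6 breaks. In the product, N7 bears four carbons and a formal positive charge, and Cl6 stands apart as chloride with a negative charge. As drawn, the step is a displacement of halide from an alkyl halide by a tertiary amine.

How high is the barrier of this step, and does it stay one number when the kind of energy or the zero of the count changes?

For the energies, values are gas-phase electronic energy, measured from the separate molecules, where nothing else is named. Both geometries and energies are those of OrbMol v2, a neural network potential. On that basis the step has a barrier that comes to 27.4 kcal/mol above the separate molecules, in electronic energy. The path began from a single initial conformer.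

What happens to this number when thermal terms enter? The treatment of low modes after Grimme gives each vibration an entropy between that of a harmonic oscillator and that of a free rotor, closer to the rotor the softer the vibration, while zero-point energy and enthalpy stay harmonic. In free energy (low modes after Grimme, 298 K, 1 atm), the barrier from the isolated molecules stands 12.7 kcal/mol above its value in electronic energy. The step then has a barrier that comes to 40.1 kcal/mol above the separate molecules, in free energy.

From where is the count made? Two partners offer two zeros: each molecule on its own, or both in contact with each other. Counting from the complex of the two partners instead of the separated molecules adds 2.6 kcal/mol to the electronic barrier. The same saddle point then has a barrier that comes to 30.0 kcal/mol above the two partners' complex, in electronic energy. Its free-energy counterpart is a barrier that comes to 33.2 kcal/mol above the two partners' complex, in free energy. The potential was trained to match ωB97M-V in def2-TZVPD.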